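`CC[C@@]1(C=O)C[C@@H:7]2[C:4](=O)[O:1][C@H:3]1[CH:6]=[CH:2]2`

The bridgehead C3 carries the ring oxygen O1 and stands next to the quaternary carbon that bears the ethyl and formyl groups. The other bridgehead, C7, carries the carbonyl carbon C4 and stands next to the ring methylene. O1 and C4 belong to one ester group, which spans C3 and C7 as a bridge of two atoms. A second bridge runs through C6 and C2, which share a double bond, and a third through the methylene and the quaternary carbon. Every ring in the drawn bicyclic skeleton has six members. The whole change is drawn as `CC[C@@]1(C=O)C[C@@H:7]2[C:4](=O)[O:1][C@H:3]1[CH:6]=[CH:2]2>>O=[C:4]=[O:1].CC[C@@]1(C=O)C[CH:7]=[CH:2][CH:6]=[CH:3]1`. As drawn, from left to right, this step is a retro-Diels-Alder loss of carbon dioxide from the bicyclic adduct of a 2-pyrone and an alkene.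

Two bonds break, C7-C4 and C3-O1, and the atoms of the ester group leave as carbon dioxide. In the same step C7-C2 rises to a double bond, C6-C3 rises to a double bond, C2-C6 drops to a single bond and O1-C4 rises to a double bond. C3 and C7 each lose a bond to the ester group, and C6 and C2 link them. The carbon ring left behind keeps six members, holds two double bonds as drawn, and still carries the ethyl and formyl groups on its quaternary carbon.

For all that comes next, barriers are counted from the minimum at the reactant end of the path; unless something else is named they are given in electronic energy, in the gas phase, at B3LYP-D3(BJ)/def2-SVP, and bond orders are Wiberg bond orders in the IAO basis and charges are IAO charges. Where along the stretch of bond change does the summit of the climb stand? The transition state is reached at 51% of the stretch of the path in which the bonds change. How far have the two breaking bonds come by then? Early or late is judged here by the bond orders: on average the two breaking bonds have come 53% of their way at the transition state (early under 40%, late over 60%), which makes it central; the place on the way, in per cent of the stretch, is a second measure. The atoms to watch at that place are C4 on C7 and O1 on C3. Once 50% of the stretch of the path in which the bonds change lies behind, the electronic energy at B3LYP-D3(BJ)/def2-SVP in the gas phase has come to 30.0 kcal/mol above the minimum at the reactant end of the path; C7-C4 measures 1.75 Å (bond order 0.63), C3-O1 measures 2.18 Å (0.29). How high is the climb to this structure? The transition state carries a 30.1 kcal/mol barrier above the minimum at the reactant end of the path, in electronic energy at B3LYP-D3(BJ)/def2-SVP in the gas phase. A second calculation on the same structure yields a 37.0 kcal/mol barrier above the minimum at the reactant end of the path, in electronic energy at ωB97M-V/def2-TZVP//B3LYP-D3(BJ)/def2-SVP in the gas phase.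

Do C3-O1 and C7-C4 change together, or one after the other? Along the path C3-O1 changes before C7-C4. C3-O1 reaches half of its change at 38% of the stretch of the path in which the bonds change, and C7-C4 reaches half of its change at 60% of that stretch. Along this route, the path has a single stage. Attention then returns to C7-C4 and C3-O1. Once 100% of the stretch of the path in which the bonds change lies behind, the electronic energy at B3LYP-D3(BJ)/def2-SVP in the gas phase has come to 8.2 kcal/mol above the minimum at the reactant end of the path; C7-C4 measures 2.39 Å (bond order 0.08), C3-O1 measures 2.49 Å (0.02). At 100% of that stretch the path is not yet at its end: the energy there lies 19.7 kcal/mol above the minimum at the product end of the path. The step as a whole comes with a reaction energy of -11.5 kcal/mol between the minima at the two ends of the path, in electronic energy at B3LYP-D3(BJ)/def2-SVP in the gas phase.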